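What barrier does the step `C1O[C@H:9]1[CH2:8][OH:1]>>C1O[CH2:9]1.[O:1]=[CH2:8]` carry, and which bonds change in it? The bonds change in a ring of four reacting atoms at the saddle point: O1, C8, C9 and H1. In this step, as in every member of its class, a carbon-hydrogen bond forms, a carbon-carbon bond breaks, a hydrogen-oxygen bond breaks and a carbon-oxygen single bond becomes a double bond; the members are steps that start from one molecule, all from two public data sets and recomputed here. The class takes in which changing bonds share an atom and leaves out all else in a structure; in size the members go up to 10 non-hydrogen atoms. The reactant `C1O[C@H:9]1[CH2:8][OH:1]` is glycidol, a three-membered ring of one oxygen and two carbons with a hydroxymethyl group on the ring carbon C9. C9 is a stereocentre and bears one hydrogen, the ring oxygen, the other ring carbon and the side-chain carbon C8. C8 bears two hydrogens and the hydroxyl oxygen O1, and O1 bears H1. In the step the O1-H1 bond breaks and the C9-H1 bond forms. The C8-C9 bond breaks, which cuts the side chain from the ring. O1-C8 rises to a double bond. Two molecules result: oxirane, `C1O[CH2:9]1`, whose ring carbon C9 now bears the former H1 as its second hydrogen, and formaldehyde, `[O:1]=[CH2:8]`, whose carbon C8 bears a double bond to O1. Measured from the minimum at the reactant end of the path, the two barriers share one level, B3LYP-D3(BJ)/def2-SVP in the gas phase, which also gave geometries and harmonic frequencies; in this class one molecule passes through the saddle point. The energy that vibrations keep at absolute zero, the zero-point energy, differs between starting point and saddle point: that difference is added to the electronic barrier. The electronic barrier of this step, 96.8 kcal/mol, becomes 91.2 kcal/mol with zero-point energy: the correction amounts to -5.6 kcal/mol. Counted over 191 of the class's steps, the correction has a median of -4.9 kcal/mol; the middle four fifths reach from -5.7 kcal/mol to -3.9 kcal/mol; the step told here lies inside that range. On a further step of the class take 4.9 kcal/mol off the electronic barrier and keep a margin of 1.0 kcal/mol: that held in at least four of five counted steps. Applied here the rule yields 91.9 kcal/mol, the calculation 91.2 kcal/mol; that leaves 0.7 kcal/mol, which is inside the margin.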